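Two bonds have to change in `C/[N:8]=[CH:4]/[C:3]([N+](=O)[O-])=[CH:5]\[O:1][C:6](C)=O>>C[N:8](/[CH:4]=[C:3](/[N+](=O)[O-])[CH:5]=[O:1])[C:6](C)=O`: N8-C6 is made and O1-C6 is broken. The step drawn here, read from left to right, is a 1,5-shift of an acyl group from oxygen to nitrogen. The reactant joins an imine and an enol ester in one chain. N8 carries a methyl group and is double-bonded to C4, a methine carbon joined to C3. C3 bears a nitro group and is double-bonded to C5, and C5 carries one hydrogen and O1. O1 is the ester oxygen, bonded to the carbonyl carbon C6, which bears a methyl group and a carbonyl oxygen of its own. N8-C4 drops to a single bond, and C4-C3 rises to a double bond. C3-C5 drops to a single bond, and C5-O1 rises to a double bond. In the product, N8 is the nitrogen of a tertiary amide, with single bonds to its methyl group, C4 and C6. The product has an aldehyde group at C3, with C5 as its carbon and O1 as its oxygen. As its zero a barrier has the reactant at its lowest located minimum; the level is B3LYP-D3(BJ)/def2-SVP throughout, and the kind of energy is electronic; a solvent model enters by single points alone, on the geometries optimised in the gas phase. This step's barrier is 5.0 kcal/mol in the gas phase and 2.5 kcal/mol in a conductor-like polarizable continuum model of acetonitrile; that makes a shift of -2.5 kcal/mol. Among the steps counted for the class, 155 in all, eight of ten shifts lie from -2.9 kcal/mol to -0.5 kcal/mol, around a median of -1.8 kcal/mol; this step belongs to those counted and lies within that span. Turning to a further step of this class, to get the barrier in the conductor-like model of acetonitrile, take 1.8 kcal/mol off the one in the gas phase; the margin on that is 1.3 kcal/mol, the span's greatest distance from the median; what the margin covers is the shift's spread among the counted steps, not a model's error; more than half of the median shift is margin here (1.3 kcal/mol of 1.8 kcal/mol): the direction carries to a further step, the size much less so. On the present step 5.0 kcal/mol less 1.8 kcal/mol comes out at 3.2 kcal/mol, and the calculation in the conductor-like model of acetonitrile has 2.5 kcal/mol, so that 0.7 kcal/mol lies between the two, inside the margin; had nothing been taken off, 2.5 kcal/mol would lie between the two.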